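In `C[C:9](=O)[N:1](C)/[C:5](C)=[N:6]/c1cc(F)cc(F)c1>>C[C:9](=O)[N:6](c1cc(F)cc(F)c1)/[C:5](C)=[N:1]/C`, C9-N6 forms. C9-N1 breaks. As drawn, from left to right, this step is a 1,3-shift of an acyl group between the two nitrogens of an amidine. Neither molecule carries a formal charge, and the two are isomers. In the reactant, C9 is the carbonyl carbon of an acetyl group: it bears a doubly bonded oxygen and a methyl group, and its third partner is N1. N1 has three neighbours, namely C9, a methyl group and C5. C5 carries a methyl group of its own and stands between the two nitrogens, singly bonded to N1 and doubly bonded to N6. N6 has two neighbours in this structure: C5 and one carbon of a six-membered aromatic ring. That ring bears two fluorine atoms, each meta to the carbon attached to N6. In the product, C9 has left N1 and stands on N6, so the nitrogen with the fluorinated ring is now the one that carries the acetyl group. N6 has three neighbours there, namely C9, C5 and the ring carbon. N1 has two, C5 and its methyl group. N1-C5 rises to a double bond, and C5-N6 drops to a single bond. C9 passes from N1 to N6, two nitrogens joined to the same carbon, C5. As its zero a barrier has the reactant at its lowest located minimum; one level serves throughout, B3LYP-D3(BJ)/def2-SVP, and the energies are electronic; the geometries are those optimised in the gas phase, and a solvent model enters by single-point energies on them. For this step a barrier of 30.3 kcal/mol in the gas phase stands beside one of 27.0 kcal/mol in a conductor-like polarizable continuum model of acetonitrile: a change of -3.3 kcal/mol. Among the steps counted for the class, 86 in all, the same change of medium shifts the barrier by -2.1 kcal/mol in the median, and by -3.8 kcal/mol to -0.8 kcal/mol in eight of ten; this step is one of the counted; it lies within that span. With a further step of the class in view, its barrier in the gas phase less 2.1 kcal/mol stands for the one in the conductor-like model of acetonitrile, the margin being 1.7 kcal/mol, the span's greatest distance from the median; what the margin covers is the shift's spread among the counted steps, not a model's error; with 1.7 kcal/mol of margin on 2.1 kcal/mol, eight cases of ten share the sign of the shift, while its size runs from -3.8 kcal/mol to -0.8 kcal/mol. This step's barrier by the rule is 30.3 kcal/mol less 2.1 kcal/mol, which is 28.2 kcal/mol, and the calculation in the conductor-like model of acetonitrile has 27.0 kcal/mol, a distance of 1.2 kcal/mol, inside the margin; the barrier in the gas phase, left as it is, lies 3.3 kcal/mol from the value computed in the conductor-like model of acetonitrile.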